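`[CH:9]#[N+:2][O-:7].O=C1C=CC(=O)[CH:4]=[C:6]1F`

Let us put on the board the ring of atoms in which the bonds change: C9, N2, O7, C6 and C4, five atoms in all at the transition state. Here is the step as drawn: `[CH:9]#[N+:2][O-:7].O=C1C=CC(=O)[CH:4]=[C:6]1F>>O=C1C=CC(=O)[C@H:4]2[CH:9]=[N:2][O:7][C@@:6]12F`. The step drawn here, read from left to right, is a 1,3-dipolar cycloaddition of a nitrile oxide to an alkene.

On the left stand two partners. In `[CH:9]#[N+:2][O-:7]`, C9 carries one hydrogen and is joined by a triple bond to N2, which bears the positive formal charge, and N2 is joined to O7, which bears the negative one. The other partner, `O=C1C=CC(=O)[C:6](F)=[CH:4]1`, is a six-membered ring with two carbonyl groups. C4 and C6 are ring atoms joined by a double bond; C4 carries a hydrogen, C6 carries the fluorine, and each of them stands next to a carbonyl carbon.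

On the right, two bonds have formed: C9-C4 and O7-C6. Going around the new ring, we pass from C9 to N2 to O7 to C6 to C4 and back to C9. This five-membered ring shares the edge C4-C6 with the six-membered ring. C4-C6 drops to a single bond, C9-N2 is drawn double on the right, and the formal charges on N2 and O7 are gone from the drawing. C6 now carries both the fluorine and O7. What the drawing leaves open we take up as questions along the way.

Two conventions for what comes next. Here the level is B3LYP-D3(BJ)/def2-SVP in the gas phase, energies are told in electronic energy and a barrier is measured from the complex of the two partners, save where something else is named. The charges are IAO charges and the bond orders are of Wiberg's kind, in the IAO basis.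

We walk the path from the reactant end, with our eyes on two pairs of atoms, C9 with C4 and O7 with C6. 3% of the way along the stretch of the path in which the bonds change, the electronic energy at B3LYP-D3(BJ)/def2-SVP in the gas phase lies 8.3 kcal/mol above the complex of the two partners; C9-C4 measures 2.51 Å (bond order 0.07), O7-C6 measures 2.56 Å (0.05).

Where on this path does the transition state lie? 29% of the stretch of the path in which the bonds change lies before the transition state.

Is that early or late? Early or late is judged here by the bond orders: on average the two forming bonds have come 26% of their way at the transition state (early under 40%, late over 60%), which makes it early; the place on the way, in per cent of the stretch, is a second measure.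

And how high does it stand? The calculation finds a 14.5 kcal/mol barrier in electronic energy above the complex of the two partners at B3LYP-D3(BJ)/def2-SVP in the gas phase. Beside it stands a 17.4 kcal/mol barrier in electronic energy above the complex of the two partners at ωB97M-V/def2-TZVP//B3LYP-D3(BJ)/def2-SVP in the gas phase.

Now the two new bonds, C9-C4 and O7-C6. Do they change together or one after the other? Along the path O7-C6 lags behind C9-C4. C9-C4 reaches half of its change at 38% of the stretch of the path in which the bonds change, and O7-C6 reaches half of its change at 63% of that stretch. The path has a single stage.

Further along the path, we return to C9 with C4 and O7 with C6. 76% of the way along the stretch of the path in which the bonds change, the electronic energy at B3LYP-D3(BJ)/def2-SVP in the gas phase lies 11.5 kcal/mol below the complex of the two partners; C9-C4 measures 1.55 Å (bond order 0.92), O7-C6 measures 1.88 Å (0.61). At 76% of that stretch the path is not yet at its end: the energy there lies 20.9 kcal/mol above the minimum at the product end of the path. Computed for the step as drawn, we have a reaction energy of -32.4 kcal/mol in electronic energy between the minima at the two ends of the path at B3LYP-D3(BJ)/def2-SVP in the gas phase. This step's reaction energy is better taken from ωB97M-V/def2-TZVP, which on the same geometries gives -42.2 kcal/mol.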